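`N#C[C:8]1=[CH:1][C@@H:11]2[C:5](c3ccccc3)=[CH:7][C@H:9]1[CH2:3][CH2:10]2`

C9-C3 and C11-C10 are the two bonds that have to break in `N#C[C:8]1=[CH:1][C@@H:11]2[C:5](c3ccccc3)=[CH:7][C@H:9]1[CH2:3][CH2:10]2>>N#C[c:8]1[cH:9][cH:7][c:5](-c2ccccc2)[cH:11][cH:1]1.[CH2:10]=[CH2:3]`.

The step drawn here, read from left to right, is a retro-Diels-Alder loss of an alkene from a bicyclooctadiene to an arene.

What is the molecule on the left? It is a bicyclic nitrile whose eight ring carbons form three two-carbon bridges between two bridgehead carbons. Each of its rings has six atoms.

Which atoms make up each part of that frame? The bridgeheads are C9 and C11, each carrying one hydrogen. In one bridge, C8 and C1 share a double bond, with the cyano group on C8, the neighbour of C9. In another, C7 and C5 share a double bond, with a phenyl group on C5, the neighbour of C11. The third bridge consists of C3 and C10, two methylene groups joined by a single bond.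

What separates from the frame? The third bridge does, as ethene, `[CH2:10]=[CH2:3]`. C10-C3 rises to a double bond. No two atoms that were apart on the left are bonded on the right.

What is the second molecule on the right? It is `N#C[c:8]1[cH:9][cH:7][c:5](-c2ccccc2)[cH:11][cH:1]1`, whose benzene ring is made of C8, C9, C7, C5, C11 and C1. On the left, C9-C7, C9-C8, C5-C11 and C11-C1 are drawn single, and C7-C5 and C1-C8 are drawn double. On the right, all six are bonds of the benzene ring, where the cyano and phenyl groups stand para to each other.

Both levels are run on one set of geometries, from B3LYP-D3(BJ)/def2-SVP; each reaction energy is taken between the separate, relaxed molecules of the two sides; the comparison is of electronic energies in the gas phase.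

From M06-2X/def2-TZVP to ωB97M-V/def2-TZVP this step's reaction energy goes from 0.8 kcal/mol to 3.8 kcal/mol; that is a shift of +3.0 kcal/mol.

For this class (149 counted steps), the shift has a median of +3.3 kcal/mol, eight of ten from +2.9 kcal/mol to +3.8 kcal/mol; among those counted, this step lies inside that span.

Given a further step of the class, the estimate of the reaction energy at ωB97M-V/def2-TZVP is the value at M06-2X/def2-TZVP plus 3.3 kcal/mol; the margin is 0.5 kcal/mol (how far the span above reaches from its median); the margin tells how well the one level can stand in for the other in this class, not how accurate either is.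

Applied to this step, the rule turns 0.8 kcal/mol into 4.1 kcal/mol (plus 3.3 kcal/mol); at ωB97M-V/def2-TZVP the calculation gives 3.8 kcal/mol; the difference, 0.3 kcal/mol, is inside the margin.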